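The groups on the reacting atoms can be read straight off the drawing: `Brc1ccc(/[CH:9]=[CH:7]\[O:6][CH2:8][C:4]#[CH:3])cc1>>Brc1ccc([C@@H:9]([CH:3]=[C:4]=[CH2:8])[CH:7]=[O:6])cc1`. As drawn, from left to right, this step is a propargyl Claisen-type [3,3]-sigmatropic rearrangement to an allene. C9 carries one hydrogen and a phenyl ring with a bromine para to the chain. C9 is double-bonded to C7, which holds one hydrogen and the ether oxygen O6. The aryl ring and O6 are drawn cis across that double bond. From O6 the chain runs on to the methylene carbon C8, and C8 is attached to the alkyne carbon C4. The other alkyne carbon, C3, is terminal and carries one hydrogen. The reactant is therefore an enol ether on one side of O6 with a propargyl group on the other side, and the aryl ring is its only substituent on the chain.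

The two ends of the chain, C9 and C3, are the carbons that join: C9-C3 forms. At the other reacting point, O6-C8 breaks. C7-O6 rises to a double bond and C9-C7 drops to a single bond. C8-C4 rises to a double bond, and C4-C3 goes from a triple to a double bond. One bond forms and one breaks, and the other four change in order, all in the same step. At the saddle point the reacting atoms form a ring of six atoms: C9, C7, O6, C8, C4 and C3. The aryl ring and its carbon-bromine bond stay as drawn.

In `[CH2:8]=[C:4]=[CH:3][C@@H:9]([CH:7]=[O:6])c1ccc(Br)cc1`, C9 is a stereocentre, drawn as one enantiomer, and it bears a hydrogen, the aryl ring, the aldehyde carbon C7 and the allene carbon C3. O6 is now the aldehyde oxygen, and C8 is the terminal methylene of the allene.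

Barriers from the reactant at its lowest located minimum, in electronic energy, in the gas phase, on geometries optimised at B3LYP-D3(BJ)/def2-SVP. 34.9 kcal/mol at M06-2X/def2-TZVP, 33.5 kcal/mol at ωB97M-V/def2-TZVP: this step's barrier moves by -1.4 kcal/mol between the two. Of its class 177 steps are computed alike: for them that move has a median of -1.3 kcal/mol, and eight of ten lie between -1.8 kcal/mol and -0.9 kcal/mol: this step lies inside that span. For a next step of this class computed alike: add the class's median to the barrier at M06-2X/def2-TZVP and allow for 0.5 kcal/mol: in eight of ten or more of these steps the sum lay that near the barrier at ωB97M-V/def2-TZVP. For this step too the sum came within the allowance: 33.6 kcal/mol, 0.1 kcal/mol from its barrier at ωB97M-V/def2-TZVP; without the median added the miss is 1.4 kcal/mol; this step is itself among the 177 steps counted.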